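I start with the ring in which the bonds change, and the reaction as drawn gives me its atoms: `C[C:7]1=[CH:3][CH:2]=[CH:5]C1.CCC[CH:1]=[O:8]>>CCC[C@H:1]1[C@:7]2(C)C[C@@H:5]([CH:2]=[CH:3]2)[O:8]1`.

As drawn, from left to right, this step is a hetero-Diels-Alder reaction of a diene with a heterodienophile.

The diene is the five-membered ring with a methyl group on C7. Its two double bonds are C7-C3 and C2-C5. The aldehyde brings C1 and O8, and C1 carries the propyl chain. At the transition state the reacting atoms form a ring of six: C1, C7, C3, C2, C5 and O8. That transition state is endo, with propyl as the reference group.

Now I do the bookkeeping, one bond at a time. C7-C1 forms. C5-O8 forms. Two bonds form, and in the product O8 and C1 make a bridge between C5 and C7. C3-C2 rises to a double bond. C7-C3 drops to a single bond. C2-C5 drops to a single bond. C1-O8 drops to a single bond.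

Next I fix the geometry. The saddle point and the minima on both sides were optimised at B3LYP-D3(BJ)/def2-SVP, in the gas phase. Every other level here is a single point on those geometries.

Two things are open. How high is the barrier to this saddle point? How far does that number differ from level to level?

What follows is electronic energy at B3LYP-D3(BJ)/def2-SVP in the gas phase, with each barrier counted from the separated molecules, wherever nothing else is named.

I take the level with the same basis set as the geometry. From B3LYP-D3(BJ)/def2-SVP to PBE0-D3(BJ)/def2-SVP//B3LYP-D3(BJ)/def2-SVP the barrier, counted from the separated molecules, falls by 2.9 kcal/mol; both barriers are in electronic energy in the gas phase.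

Now I take the level with a basis set of its own. From B3LYP-D3(BJ)/def2-SVP to ωB97X-D/6-311+G(d,p)//B3LYP-D3(BJ)/def2-SVP the barrier, counted from the separated molecules, rises by 3.7 kcal/mol; both barriers are in electronic energy in the gas phase.

I have both shifts. I turn to the barriers themselves, in the same order.

Level after level on the same structures (the saddle point and the minima on both sides, from B3LYP-D3(BJ)/def2-SVP), the barrier in electronic energy above the separated molecules in the gas phase reads 18.4 kcal/mol at B3LYP-D3(BJ)/def2-SVP, 15.5 kcal/mol at PBE0-D3(BJ)/def2-SVP and 22.1 kcal/mol at ωB97X-D/6-311+G(d,p).

One question remains. Where does the product lie relative to the separated molecules? For the whole step, the calculation gives a reaction energy of -7.8 kcal/mol at B3LYP-D3(BJ)/def2-SVP in the gas phase, in electronic energy, between the separate, relaxed molecules of the two sides. Next comes a reaction energy of -15.9 kcal/mol at PBE0-D3(BJ)/def2-SVP//B3LYP-D3(BJ)/def2-SVP in the gas phase, in electronic energy, between the separate, relaxed molecules of the two sides. And then there is a reaction energy of -8.9 kcal/mol at ωB97X-D/6-311+G(d,p)//B3LYP-D3(BJ)/def2-SVP in the gas phase, in electronic energy, between the separate, relaxed molecules of the two sides.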